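Notes on one fork. The same two molecules start every path here: the diene `C/[CH:9]=[CH:5]/[CH:7]=[CH2:8]` and the aldehyde `COC(=O)C[CH:4]=[O:3]`. The diene has C9, bearing the methyl group, at one end and the methylene C8 at the other; the aldehyde offers C4 and O3. What differs between the paths is which diene end goes to which aldehyde atom, and then a second name, endo or exo.

The meta mode, for the endo case, runs `C/[CH:9]=[CH:5]/[CH:7]=[CH2:8].COC(=O)C[CH:4]=[O:3]>>COC(=O)C[C@H:4]1[CH2:8][CH:7]=[CH:5][C@@H:9](C)[O:3]1`. C8-C4 and C9-O3 form, and the ring closes with C9 and C4 both bonded to O3, giving `COC(=O)C[C@H]1CC=C[C@@H](C)O1` as the endo meta product and `COC(=O)C[C@H]1CC=C[C@H](C)O1` as the exo meta product. The ortho mode swaps the pairing, here for the exo case: `C/[CH:9]=[CH:5]/[CH:7]=[CH2:8].COC(=O)C[CH:4]=[O:3]>>COC(=O)C[C@H:4]1[C@H:9](C)[CH:5]=[CH:7][CH2:8][O:3]1`. C9-C4 and C8-O3 form, and the two substituted ring carbons are now neighbours, in `COC(=O)C[C@@H:4]1[O:3][CH2:8][CH:7]=[CH:5][C@H:9]1C` for exo ortho and `COC(=O)C[C@@H:4]1[O:3][CH2:8][CH:7]=[CH:5][C@@H:9]1C` for endo ortho. Each product is a six-membered ring holding one oxygen, and within a mode the two products differ in the drawn configuration at C9. In each of them C7-C5 rises to a double bond and C4-O3, C9-C5 and C7-C8 drop to single bonds.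

Open questions for later me. How far has each new bond come at its transition state? How high is each barrier? Do the endo and exo names matter within a mode? What differs between the transition states of the two modes?

The reacting atoms form a ring of six in all four transition states. A note for reading progress and charges: charges are IAO charges and bond orders are Wiberg bond orders in the IAO basis, at B3LYP-D3(BJ)/def2-SVP.

Start with endo meta, where C8 meets C4 and C9 meets O3. The optimised structure has lengths of 1.99 Å for C8-C4 and 2.09 Å for C9-O3 at the transition state of the endo meta path. Which of the two new bonds has come further? At the transition state of the endo meta path, C8-C4 is further along than C9-O3. Turning to the ortho mode, C9 meets C4 and C8 meets O3, and the calculation has lengths of 2.08 Å for C9-C4 and 2.00 Å for C8-O3 at the transition state of the exo ortho path. The other ortho saddle point shows lengths of 2.05 Å for C9-C4 and 2.01 Å for C8-O3 at the transition state of the endo ortho path. Back in the meta mode, the remaining saddle point has lengths of 2.01 Å for C8-C4 and 2.10 Å for C9-O3 at the transition state of the exo meta path. As for where each saddle point sits on its path, the transition state is central in all four paths.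

Energies next: energies are given in electronic energy at ωB97M-V/def2-TZVP//B3LYP-D3(BJ)/def2-SVP in the gas phase and a barrier is counted from the separated molecules, unless something else is named. With the four transition states in hand, in rising order of the barrier in electronic energy above the separated molecules at ωB97M-V/def2-TZVP//B3LYP-D3(BJ)/def2-SVP in the gas phase: the endo meta path, 19.9 kcal/mol, and the exo meta path, 20.6 kcal/mol, about the same; the exo ortho path, 25.4 kcal/mol, and the endo ortho path, 25.5 kcal/mol, about the same. Inside the meta mode, the barrier in electronic energy above the separated molecules at ωB97M-V/def2-TZVP//B3LYP-D3(BJ)/def2-SVP in the gas phase of the endo meta path and that of the exo meta path lie 0.7 kcal/mol apart, which counts as about the same. Between those two, the endo meta path and the exo meta path lie too close to name a winner. Across the modes, the barrier in electronic energy above the separated molecules at ωB97M-V/def2-TZVP//B3LYP-D3(BJ)/def2-SVP in the gas phase of the endo meta path lies 5.5 kcal/mol below that of the exo ortho path. For the remaining ortho path, the barrier in electronic energy above the separated molecules at ωB97M-V/def2-TZVP//B3LYP-D3(BJ)/def2-SVP in the gas phase of the endo meta path lies 5.6 kcal/mol below that of the endo ortho path. The series spans a range of 5.6 kcal/mol between the lowest and the highest value of the barrier in electronic energy above the separated molecules at ωB97M-V/def2-TZVP//B3LYP-D3(BJ)/def2-SVP in the gas phase in the series.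

Now the products. For `COC(=O)C[C@H]1CC=C[C@@H](C)O1` the calculation has a reaction energy of -30.6 kcal/mol in electronic energy between the separate, relaxed molecules of the two sides at ωB97M-V/def2-TZVP//B3LYP-D3(BJ)/def2-SVP in the gas phase on the endo meta path. Then `COC(=O)C[C@@H]1OCC=C[C@H]1C` comes to a reaction energy of -27.1 kcal/mol in electronic energy between the separate, relaxed molecules of the two sides at ωB97M-V/def2-TZVP//B3LYP-D3(BJ)/def2-SVP in the gas phase on the exo ortho path. Next, `COC(=O)C[C@@H]1OCC=C[C@@H]1C` comes to a reaction energy of -27.6 kcal/mol in electronic energy between the separate, relaxed molecules of the two sides at ωB97M-V/def2-TZVP//B3LYP-D3(BJ)/def2-SVP in the gas phase on the endo ortho path. And `COC(=O)C[C@H]1CC=C[C@H](C)O1` has a reaction energy of -29.6 kcal/mol in electronic energy between the separate, relaxed molecules of the two sides at ωB97M-V/def2-TZVP//B3LYP-D3(BJ)/def2-SVP in the gas phase on the exo meta path. Does the reaction energy go along with the barrier here?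

Among the four paths, in every pair that differs in both, the lower barrier in electronic energy above the separated molecules at ωB97M-V/def2-TZVP//B3LYP-D3(BJ)/def2-SVP in the gas phase goes with the lower reaction energy between the separate, relaxed molecules of the two sides.

Now the charges at the transition states. On the two diene ends and C4 the calculation finds C8 with a charge of -0.30 e at the transition state of the endo meta path, C9 with a charge of 0.03 e and C4 with a charge of 0.18 e. The next set is C8 with a charge of -0.30 e at the transition state of the exo meta path, C9 with a charge of 0.03 e and C4 with a charge of 0.17 e. The ortho mode has C9 with a charge of -0.14 e at the transition state of the exo ortho path, C8 with a charge of -0.12 e and C4 with a charge of 0.15 e. Its other saddle point has C9 with a charge of -0.13 e at the transition state of the endo ortho path, C8 with a charge of -0.13 e and C4 with a charge of 0.17 e. For the aldehyde oxygen, in rising order of the charge on O3 at the transition state: the exo meta path, -0.48 e, and the endo meta path, -0.47 e, about the same; the endo ortho path, -0.44 e, and the exo ortho path, -0.44 e, about the same. Does the charge on O3 at the transition state go along with the barrier here?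

Among the four paths, in every pair that differs in both, the lower barrier in electronic energy above the separated molecules at ωB97M-V/def2-TZVP//B3LYP-D3(BJ)/def2-SVP in the gas phase goes with the more negative charge on O3 at the transition state.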